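Two ketenes go into this step, and one line holds all of it: `C[C:3](Cl)=[C:1]=O.CC(C)[C:7](C)=[C:4]=O>>CC(C)[C@@:7]1(C)[C:1](=O)[C@:3](C)(Cl)[C:4]1=O`. Start with the chlorinated partner, `C[C:3](Cl)=[C:1]=O`. C1 is its ketene carbon, and that atom carries nothing but the oxygen and C3. C3 is the carbon next door, and it bears a methyl group and a chlorine atom. The other partner, `CC(C)[C:7](C)=[C:4]=O`, is built on the same plan. C4 is the ketene carbon there, again with its oxygen and one carbon neighbour. That neighbour is C7, and it bears a methyl group and an isopropyl group. So C3 and C7 each carry two groups and no hydrogen, and the chlorine stands on C3 with no counterpart on C7.

Now look at what comes out, `CC(C)[C@@:7]1(C)[C:1](=O)[C@:3](C)(Cl)[C:4]1=O`. The product holds one four-membered ring with two ketone groups on it. Walking round the ring, you meet C7, then C1, then C3, then C4, and then C7 again. So the ring carbons alternate: each carbonyl carbon lies between C3 and C7, and the methyl, chlorine and isopropyl groups all stay on the atoms that brought them in. Each ketene gives the ring one carbonyl carbon and one substituted carbon. The pairing is crossed, head to tail: the ketene carbon of one partner ends up bonded to the substituted carbon of the other. Two bonds form, C3-C4 and C1-C7, and no bond breaks. C3-C1 drops to a single bond, and C7-C4 drops to a single bond too. Both carbon-oxygen double bonds are there on each side of the arrow. All four ring atoms come from the two carbon-carbon double bonds of the starting ketenes, so no atom is lost or added: the product is simply the two partners joined.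

Energies are electronic, at B3LYP-D3(BJ)/def2-SVP; the barrier is counted from the complex of the two partners; each number in a solvent rests on single points at the gas-phase geometries and is set against the gas phase; 0.5 kcal/mol or less counts as about the same. The calculation finds a barrier of 23.6 kcal/mol in the gas phase for this step. In acetonitrile the conductor-like model lowers the barrier by 3.4 kcal/mol and SMD lowers it by 3.3 kcal/mol. In toluene the conductor-like model lowers the barrier by 1.8 kcal/mol and SMD lowers it by 1.4 kcal/mol. In the conductor-like model the barrier comes out 1.6 kcal/mol lower in acetonitrile than in toluene. Charges are IAO charges. The labelled atoms are the four ring carbons C1, C3, C4 and C7, that is, the two ketene carbons and their two neighbours; C3-C4 and C1-C7 form between them, and C3-C1 and C7-C4 each drop to a single bond. Signs aside, the labelled atoms bear 0.17 e less charge at the transition state than at the reactant end of the path. Take 100 steps computed alike whose labelled atoms bear over 0.10 e less charge, signs aside, at the transition state: acetonitrile in the conductor-like model lowers the barrier in 31 of them, leaves it about the same in 36 and raises it in 33; this step is among the 31 with the lower barrier; in SMD acetonitrile lowers this step's barrier.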